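On seeing `C1CO[B:4]([CH2:7][CH:1]=[CH2:3])O1.CCC[CH:8]=[O:6]>>CCC[C@@H:8]([CH2:3][CH:1]=[CH2:7])[O:6][B:4]1OCCO1`, the forecaster thought of the boron atom B4 first. It reasoned that a boron bearing a small cyclic diol ester would accept the aldehyde oxygen O6 well. It expected that acceptance to let B4-O6 run ahead of C3-C8.

As drawn, from left to right, this step is an allylboration of an aldehyde.

Partner A is `[CH2:3]=[CH:1][CH2:7][B:4]1OCCO1`, which bears C1, C3, B4 and C7, and partner B is `CCC[CH:8]=[O:6]`, which bears O6 and C8. In the drawing, C3 of the allyl chain bonds to the carbonyl carbon C8, O6 bonds to B4, and the link between B4 and C7 breaks. C1-C7 rises to a double bond, and C3-C1 drops to a single bond, as does O6-C8. Read round in order, B4, C7, C1, C3, C8 and O6 make up the ring of reacting atoms.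

How high should the barrier be? The forecaster reasoned that the two ester oxygens on boron would donate into it and temper its pull on O6. The forecaster pictured the ring as a boat. It expected eclipsing along the changing bonds to add energy compared with a chair. From those two thoughts it concluded on a figure for the barrier above the complex.

What should the transition state look like? The forecaster expected B4-O6 to be well formed at that point. It expected C7-B4 to be moderately stretched. It guessed a length for each of these two boron bonds. It reasoned that the advanced bond to boron and the partial changes at C3-C8 and C7-B4 would put the transition state midway between complex and product, and that this would make it central.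

Is there one saddle point on one path? The calculation locates a saddle point with a single imaginary frequency of 294i cm-1, and the path has a single stage. Of the stretching of the three forming and breaking bonds in the imaginary mode, C3-C8 makes up 77%. The ring there is a boat: its six atoms lie roughly as in the boat form of cyclohexane, not as in its chair form.

How long are the two bonds to boron at that point? Take the bond to oxygen: the optimised structure has B4-O6 at 1.53 Å at the transition state. The forecast of 1.68 Å for B4-O6 was 0.15 Å too long, which counts as a hit.

The bond to carbon needs its starting value as well. The path opens with C7-B4 at 1.58 Å at the reactant end of the path. The saddle point has C7-B4 at 1.77 Å at the transition state, and the forecast of 1.72 Å for C7-B4 was 0.05 Å too short, which counts as a hit.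

Where does the transition state stand between the two ends of the path? For the state of the bonds, charges are IAO charges and bond orders are Wiberg bond orders in the IAO basis, at B3LYP-D3(BJ)/def2-SVP. B4-O6 has made 63% of its change in bond order at the transition state, while C3-C8 has made 32% of its change in bond order. C7-B4 has made 31% of its change in bond order, and on average the three forming and breaking bonds stand at 42% of their change in bond order. The blind forecast that the transition state would be central holds: the transition state is central.

How much charge has moved between the two molecules by then? Partner B has given up 0.09 e of charge at the transition state, and partner A has taken up 0.09 e of charge at the transition state.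

Which frontier orbital pair has the narrower gap? The gap from the HOMO of partner A to the LUMO of partner B at B3LYP-D3(BJ)/def2-SVP, 6.0 eV, is smaller than the gap from the HOMO of partner B to the LUMO of partner A at B3LYP-D3(BJ)/def2-SVP, 7.4 eV.

What does it cost to reach this geometry? Unless something else is named, an energy here is a free energy (low modes after Grimme, 1 atm) at M06-2X/def2-TZVP on geometries from B3LYP-D3(BJ)/def2-SVP in the gas phase, and a barrier is counted from the complex of the two partners. Bending each molecule into shape comes into the account, and the electronic distortion energy of partner B at B3LYP-D3(BJ)/def2-SVP in the gas phase, 11.9 kcal/mol, is smaller than that of partner A, 43.6 kcal/mol. For the electronic balance, the 43.6 kcal/mol of electronic energy to distort partner A, the 11.9 kcal/mol of electronic energy to distort partner B and the electronic interaction energy of -48.7 kcal/mol between them add up to the barrier of 6.8 kcal/mol in electronic energy above the separated molecules at B3LYP-D3(BJ)/def2-SVP in the gas phase.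

What lies at the far end of the path? The step ends with a -30.9 kcal/mol reaction energy in free energy (low modes after Grimme, 1 atm) between the minima at the two ends of the path at M06-2X/def2-TZVP//B3LYP-D3(BJ)/def2-SVP in the gas phase.

What free-energy barrier stands between the complex and that end? The calculation gives a 21.0 kcal/mol barrier in free energy (low modes after Grimme, 1 atm) above the complex of the two partners at M06-2X/def2-TZVP//B3LYP-D3(BJ)/def2-SVP in the gas phase. The blind forecast of 22.0 kcal/mol for the barrier in free energy (low modes after Grimme, 1 atm) above the complex of the two partners at M06-2X/def2-TZVP//B3LYP-D3(BJ)/def2-SVP in the gas phase was 1.0 kcal/mol too high, which counts as a hit.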